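In `COC(=O)C[c:2]1[n:8][n:11][cH:3][n:4][n:7]1.C[C:10]#[CH:5]>>COC(=O)C[C@@:2]12[N:8]=[N:11][C@@H:3]([N:4]=[N:7]1)[C:10](C)=[CH:5]2`, C2 of the ring carries a methylene group with a methyl ester on it and C3 carries only hydrogen, while on the alkyne C10 carries a methyl group and C5 carries hydrogen. As drawn, from left to right, this step is a Diels-Alder reaction of an azine with an alkyne. The azine `COC(=O)C[c:2]1[n:8][n:11][cH:3][n:4][n:7]1` is a six-membered ring that runs C2, N8, N11, C3, N4, N7 and back to C2, placing C2 and C3 opposite each other, each between two nitrogens. The alkyne `[CH:5]#[C:10]C` is propyne. Two bonds form: C2-C5 joins the ester-bearing ring carbon to the hydrogen end of the alkyne, and C3-C10 joins the hydrogen-bearing ring carbon to the methyl end. In the ring, C2-N7, C2-N8, N4-C3 and N11-C3 each drop to a single bond, and N7-N4 and N8-N11 each rise to a double bond. The triple bond C5-C10 becomes a double bond. The product `COC(=O)C[C@:2]12[CH:5]=[C:10](C)[C@H:3]([N:4]=[N:7]1)[N:11]=[N:8]2` is a bicycle with C2 and C3 as bridgeheads, linked by three bridges of two atoms each: two of nitrogen, one of carbon. Each bridgehead now has four single bonds. The class here is one where two molecules meet at the saddle point; the barriers stand above the separated molecules, and B3LYP-D3(BJ)/def2-SVP, gas phase, supplied energies, geometries and harmonic frequencies. No vibration is ever at rest; what all of them keep at absolute zero is the zero-point energy, and its change enters the barrier. This step shows 11.5 kcal/mol as electronic barrier and 13.1 kcal/mol with zero-point energy, hence a correction of +1.6 kcal/mol. Over 182 counted steps of the class: a median correction of +1.1 kcal/mol, +0.8 kcal/mol to +1.5 kcal/mol for four in five; this step's correction lies over that range. To estimate a further step of this class, add 1.1 kcal/mol to its electronic barrier and expect to be within 0.4 kcal/mol, as for at least four in five counted steps. On this step the rule predicts 12.6 kcal/mol, the calculation finds 13.1 kcal/mol, 0.5 kcal/mol away, outside the margin.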